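`Cc1ccc2c(c1)OC[C@@H](c1ccccc1)[C:1]2=[O:2].[IrH+:7]<-1<-2<-3<-4<-5([O:6]CC[NH:5]5C)<-[c]5(C)[c]4([c-]3([c]1(C)[c]25C)C)C`

The organic partner, a methyl isoflavanone with a phenyl group on the ring carbon beside C1, sits at its carbonyl, C1 and O2, against the Ir7-H7 and N5-H5 pair of an iridium complex: `Cc1ccc2c(c1)OC[C@@H](c1ccccc1)[C:1]2=[O:2].[IrH+:7]<-1<-2<-3<-4<-5([O:6]CC[NH:5]5C)<-[c]5(C)[c]4([c-]3([c]1(C)[c]25C)C)C>>Cc1ccc2c(c1)OC[C@@H](c1ccccc1)[C@@H:1]2[OH:2].[Ir+:7]<-1<-2<-3<-45(<-[c-]6(C)[c]4([c]1(C)[c]2(C)[c]63C)C)[O:6]CC[N:5]5C`. What happens here is the reduction of a carbonyl group by an iridium hydride and the amine bound beside it. At the start Ir7 carries pentamethylcyclopentadienyl and an amino alkoxide. Coordinates and energies come from OrbMol v2 (a neural network potential). N5 carries a methyl group and H5, and shares a five-membered ring with O6 and the metal. The whole is neutral, as the charges drawn on the metal and on its ring cancel. The two molecules form a single complex at the start and at the end. As the drawing has it, C1-H7 and O2-H5 form, and Ir7-H7 and N5-H5 break.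

The forecaster had the drawing, the kind of step, the method and a note on the starting form, and no number. The forecaster reasoned that the electron-rich metal, pushed by its methylated ring and the anionic alkoxide, made H7 strongly hydridic, and that the modestly acidic H5 lined up with O2 for a concerted, outer-sphere, six-membered passage, with the hydride leading and the proton following closely. It judged the ketone a weak acceptor, its carbonyl conjugated with an aryl ring fed by the ring oxygen and C1 somewhat crowded by the phenyl-bearing neighbour. It expected the developing hydrogen bond from H5 to O2 and dispersion between the arene and the methylated ring to help the saddle, while counting from a bound minimum denied the barrier any gain from the partners coming together. It reasoned that trading the carbonyl π bond and the ligand's hydride and amine bonds for alcohol bonds, with the ketone's conjugation lost and the metal left unsaturated, made the step mildly uphill. It expected the amido nitrogen and the alkoxide to ease that unsaturation by donating π density, and the alcohol to stay hydrogen-bonded. From a mildly uphill step it judged the saddle somewhat past the midpoint for hydride transfer, with Ir7-H7 stretched only modestly.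

Now the calculation, starting at the carbonyl. O2-C1 passes from 1.21 Å in the reactant form to 1.31 Å at the saddle and to 1.41 Å in the product form. Ir7-H7 passes from 1.59 Å in the reactant form to 1.98 Å in the transition state. C1-H7 is 1.24 Å at the transition state and 1.10 Å in the product form. The hydride still bridges metal and carbon at the saddle point, nearer to carbon, while the proton is on the move. On C1-H7 in the transition state the forecaster gave 1.55 Å, which is 0.31 Å too long. On Ir7-H7 at the saddle point the forecaster offered 1.71 Å, which is 0.27 Å too short. The proton side comes next. In the reactant form N5-H5 is 1.02 Å, at the transition state 1.10 Å. In the product form O2-H5 is 0.98 Å. No length is given for O2-H5 at the saddle, where the method is less certain. At the saddle point the angle Ir7-H7-C1 comes to 152°, and the angle N5-H5-O2 is 170° in the transition state. The chelate ring completes the geometry. Ir7-N5 moves from 2.15 Å in the reactant form to 2.12 Å in the transition structure and to 1.97 Å in the product form, and Ir7-O6 goes from 2.07 Å through 2.00 Å in the transition state to 1.96 Å.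

OrbMol v2 imitates ωB97M-V/def2-TZVPD; a small network trained at this level on like steps corrected its electronic energies. Zero-point energy is not part of the electronic energies, while a hydrogen moves in this step. The measure is gas-phase electronic energy, from the starting minimum. The step has to cross a 19.3 kcal/mol barrier. A single arrangement and conformer of the partners was followed, and a lower one may exist. For the barrier the guess stood at 10.0 kcal/mol, 9.3 kcal/mol too low. The step ends 4.0 kcal/mol above its start, which leaves 15.3 kcal/mol for the reverse step. The guess of 4.0 kcal/mol for end minus start met the computed value.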